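`C/[CH:2]=[CH:3]/[CH:1]=[CH2:9].O=[N+]([O-])[C:8]#[C:4]C(F)(F)F`

The reacting atoms at the saddle point form a ring of six atoms, C9, C1, C3, C2, C4 and C8, and the step they belong to is `C/[CH:2]=[CH:3]/[CH:1]=[CH2:9].O=[N+]([O-])[C:8]#[C:4]C(F)(F)F>>C[C@@H:2]1[CH:3]=[CH:1][CH2:9][C:8]([N+](=O)[O-])=[C:4]1C(F)(F)F`. As drawn, from left to right, this step is a Diels-Alder reaction with an alkyne as the dienophile.

Reading the drawing: C9, the methylene end of the diene, meets C8, the alkyne carbon bearing the nitro group. C2, the carbon bearing the methyl group, meets C4, the alkyne carbon bearing the trifluoromethyl group. Two bonds form, C9-C8 and C2-C4. C1-C3 rises to a double bond, C9-C1 and C3-C2 each drop to a single bond, and C8-C4 drops to a double bond.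

The saddle point and the minima on both sides were optimised at B3LYP-D3(BJ)/def2-SVP in the gas phase; every other level here is a single point on those geometries. Open questions for later me: how high is the barrier at the geometry's own level, what do the other levels give on the same structures, and how far does each stand from the geometry's own value?

Convention for these notes: unless something else is named, barriers are counted from the separated molecules and given in electronic energy, in the gas phase, at B3LYP-D3(BJ)/def2-SVP. The calculation assigns the step a barrier that comes to 2.7 kcal/mol above the separated molecules, in electronic energy at B3LYP-D3(BJ)/def2-SVP in the gas phase. Next comes a barrier that comes to 12.1 kcal/mol above the separated molecules, in electronic energy at B3LYP/def2-SVP//B3LYP-D3(BJ)/def2-SVP in the gas phase. The third level in my order brings a barrier that comes to 10.0 kcal/mol above the separated molecules, in electronic energy at ωB97X-D/def2-TZVP//B3LYP-D3(BJ)/def2-SVP in the gas phase. The fourth brings a barrier that comes to 7.2 kcal/mol above the separated molecules, in electronic energy at ωB97X-D/6-311+G(d,p)//B3LYP-D3(BJ)/def2-SVP in the gas phase. The fifth brings a barrier that comes to 1.9 kcal/mol above the separated molecules, in electronic energy at B3LYP-D3(BJ)/6-31G(d)//B3LYP-D3(BJ)/def2-SVP in the gas phase, alongside a barrier that comes to 7.4 kcal/mol above the complex of the two partners, in electronic energy at B3LYP-D3(BJ)/6-31G(d)//B3LYP-D3(BJ)/def2-SVP in the gas phase. The depth of the complex is no sharp number here: in a double-zeta basis close partners borrow each other's basis functions, and that lowers both the complex and the transition state by a few kcal/mol against the separated molecules.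

Now the reaction energy, level by level, in the same order. The step starts from a -84.7 kcal/mol reaction energy between the separate, relaxed molecules of the two sides, in electronic energy at B3LYP-D3(BJ)/def2-SVP in the gas phase. Next comes a -74.6 kcal/mol reaction energy between the separate, relaxed molecules of the two sides, in electronic energy at B3LYP/def2-SVP//B3LYP-D3(BJ)/def2-SVP in the gas phase. The third level brings a -82.1 kcal/mol reaction energy between the separate, relaxed molecules of the two sides, in electronic energy at ωB97X-D/def2-TZVP//B3LYP-D3(BJ)/def2-SVP in the gas phase. The fourth brings a -85.8 kcal/mol reaction energy between the separate, relaxed molecules of the two sides, in electronic energy at ωB97X-D/6-311+G(d,p)//B3LYP-D3(BJ)/def2-SVP in the gas phase. The fifth brings a -84.4 kcal/mol reaction energy between the separate, relaxed molecules of the two sides, in electronic energy at B3LYP-D3(BJ)/6-31G(d)//B3LYP-D3(BJ)/def2-SVP in the gas phase.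

Back to the barrier, for the last open question: each level set against the geometry's own, in the order used above. To begin with, in electronic energy in the gas phase, the change from B3LYP-D3(BJ)/def2-SVP to B3LYP/def2-SVP//B3LYP-D3(BJ)/def2-SVP raises the barrier, counted from the separated molecules, by 9.4 kcal/mol. Next in the order, in electronic energy in the gas phase, the change from B3LYP-D3(BJ)/def2-SVP to ωB97X-D/def2-TZVP//B3LYP-D3(BJ)/def2-SVP raises the barrier, counted from the separated molecules, by 7.3 kcal/mol. For the fourth level, in electronic energy in the gas phase, the change from B3LYP-D3(BJ)/def2-SVP to ωB97X-D/6-311+G(d,p)//B3LYP-D3(BJ)/def2-SVP raises the barrier, counted from the separated molecules, by 4.5 kcal/mol. Closing the round, in electronic energy in the gas phase, the change from B3LYP-D3(BJ)/def2-SVP to B3LYP-D3(BJ)/6-31G(d)//B3LYP-D3(BJ)/def2-SVP moves the barrier, counted from the separated molecules, by 0.8 kcal/mol: the two values count as about the same.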